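The bonds that have to be made and broken can all be named by atom label from the drawn step `COC(=O)[C:1]1=[C:5](C(=O)N(C)C)[C@@H:3]2O[C@H:9]1[CH:7]=[CH:2]2>>COC(=O)[c:1]1[c:5](C(=O)N(C)C)[cH:3]o[cH:9]1.[CH:2]#[CH:7]`. The step drawn here, read from left to right, is a retro-Diels-Alder loss of an alkyne from a 7-oxanorbornadiene to a furan. The two bonds that have to break are C3-C2 and C9-C7. No bond forms between atoms that were apart in the reactant: the other four changes are changes of order along bonds already drawn. The reactant `COC(=O)[C:1]1=[C:5](C(=O)N(C)C)[C@H:3]2[CH:2]=[CH:7][C@@H:9]1O2` is a bicycle: a six-membered carbon ring bridged across by one oxygen atom. Going round the carbon ring, the atoms are C1, C5, C3, C2, C7 and C9. The oxygen bridge joins C3 and C9, and each of these two bridgehead carbons bears one hydrogen. C1 and C5 share a double bond and carry no hydrogen: C1 bears the methyl ester group and C5 bears the dimethylamide group. C7 and C2 share the second double bond, with one hydrogen on each carbon and no other group. C2 is joined to C3 and C7 is joined to C9, so the two bonds that break are the two that tie this bare two-carbon unit to the bridgeheads. Both carbon-oxygen bonds of the bridge stay in place. Written with alternating bonds, C3-C5 rises to a double bond, C1-C9 rises to a double bond, C5-C1 drops to a single bond, and C7-C2 rises to a triple bond. The furan `COC(=O)c1cocc1C(=O)N(C)C` is a newly aromatic five-membered ring, with its oxygen between the two carbons that still bear hydrogen. The alkyne `C#C` leaves with one hydrogen on each carbon. The geometries come from B3LYP-D3(BJ)/def2-SVP; the barriers, electronic energies in the gas phase, count from the reactant at its lowest located minimum. This step's barrier is 38.3 kcal/mol at M06-2X/def2-TZVP and 42.2 kcal/mol at ωB97M-V/def2-TZVP: it moves by +3.9 kcal/mol. In its class, 153 steps computed alike, the same change comes to +3.8 kcal/mol in the median and to between +3.4 kcal/mol and +4.3 kcal/mol in eight of ten: this step lies inside that span. For a next step of this class computed alike: add the class's median to the barrier at M06-2X/def2-TZVP and allow for 0.5 kcal/mol: so near the sum came to the barrier at ωB97M-V/def2-TZVP in eight of ten or more of these steps. Tried on this step: 42.1 kcal/mol expected, 42.2 kcal/mol found at ωB97M-V/def2-TZVP: off by 0.1 kcal/mol, inside the allowance.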